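Question: in the step `CC(=O)N(C)C[C:3]#[CH:9].C[S:5][OH:6]>>CC(=O)N(C)C[C:3](=[CH2:9])[S@:5](C)=[O:6]`, which bonds are made and broken, and what stands at the reacting atoms on each side?

Answer: C9-H6 and C3-S5 have to be made, and O6-H6 has to be broken. The step drawn here, read from left to right, is a syn addition of a sulfenic acid to an alkyne over five centres, giving the vinyl sulfoxide.

The left side holds two molecules. One is a terminal alkyne, in which C9 carries a hydrogen and C3 carries a methylene group; that methylene group is bonded to the nitrogen of an acetamide, and the same nitrogen bears a methyl group. The other is methanesulfenic acid, whose S5 bears a methyl group and a single bond to O6, and O6 carries H6. The right side holds one molecule, the vinyl sulfoxide. H6 passes from O6 to C9, which becomes a methylene end with two hydrogens. C3 now carries S5 beside its methylene group. C9-C3, drawn triple in the alkyne, is drawn double in the product. S5 there carries three groups: the methyl group, C3 and O6, with its bond to O6 drawn double. The drawing gives S5 one defined configuration, and neither reactant has a stereocentre.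

One set of geometries, optimised at B3LYP-D3(BJ)/def2-SVP, serves both levels; the energies are electronic, in the gas phase; a reaction energy is the difference between the separate, relaxed molecules of the two sides. At B3LYP/def2-SVP this step's reaction energy is -22.5 kcal/mol; at B3LYP-D3(BJ)/def2-SVP it is -31.6 kcal/mol; that is a shift of -9.1 kcal/mol. For this class (339 counted steps), the median shift is -6.9 kcal/mol, with eight of ten between -9.5 kcal/mol and -5.3 kcal/mol; this step is among those counted and lies inside that span. For a further step in this class, the class's rule gives that step's reaction energy at B3LYP-D3(BJ)/def2-SVP as the one at B3LYP/def2-SVP less 6.9 kcal/mol, allowing 2.6 kcal/mol, that span's farthest reach from its median; the margin tells how well the one level can stand in for the other in this class, not how accurate either is. Applied to this step, the rule turns -22.5 kcal/mol into -29.4 kcal/mol (less 6.9 kcal/mol), against -31.6 kcal/mol at B3LYP-D3(BJ)/def2-SVP, a gap of 2.2 kcal/mol, inside the margin; if the 6.9 kcal/mol is left out, the gap comes to 9.1 kcal/mol.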